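I keep seeing several numbers for the barrier of one reaction, so which one is the barrier?

Begin with the ring of six atoms in which the bonds change, and read it from the drawing: `C/[CH:8]=[CH:5]/[CH:7]=[CH:6]/c1ccccc1.FC(F)[CH:3]=[O:2]>>C[C@@H:8]1[CH:5]=[CH:7][C@H:6](c2ccccc2)[C@H:3](C(F)F)[O:2]1`. The chain C6, C7, C5, C8 comes from the diene, with the phenyl ring on C6 and the methyl group on C8. C3 and O2 are the carbonyl pair, and C3 carries the difluoromethyl group. The step drawn here, read from left to right, is a hetero-Diels-Alder reaction of a diene with a heterodienophile. Two bonds form, C6-C3 and C8-O2, and these close the ring of the product. C7-C5 rises to a double bond. C6-C7 and C5-C8 each drop to a single bond, and C3-O2 drops to a single bond as well. The transition state is endo, with the difluoromethyl group as the reference group.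

Now to your question. One saddle point lies between these molecules and the product, and its height becomes a number once we say how it is counted. How high does it stand above the starting molecules? How far does that height move when the method changes and the geometries stay? And what happens to it once a continuum surrounds the molecules?

Let us fix the terms. The setting, unless another is named: electronic energy, ωB97M-V/def2-TZVP//B3LYP-D3(BJ)/def2-SVP, the gas phase, with a barrier measured from the separated molecules. On those terms the step has a barrier of 17.6 kcal/mol in electronic energy above the separated molecules at ωB97M-V/def2-TZVP//B3LYP-D3(BJ)/def2-SVP in the gas phase. That is one way of quoting the barrier.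

Now hold the geometries still and change the method alone. Keeping the structures of the saddle point and of the minima on both sides as B3LYP-D3(BJ)/def2-SVP gave them, the barrier in electronic energy above the separated molecules in the gas phase is 11.8 kcal/mol at B3LYP-D3(BJ)/def2-SVP, 15.7 kcal/mol at M06-2X/6-311+G(d,p), 18.2 kcal/mol at M06-2X/def2-TZVP, 14.8 kcal/mol at ωB97X-D/def2-SVP and 17.6 kcal/mol at ωB97M-V/def2-TZVP. Each of these values belongs to the same saddle point.

Next, take the level that produced the geometries as the reference. From B3LYP-D3(BJ)/def2-SVP to ωB97X-D/def2-SVP//B3LYP-D3(BJ)/def2-SVP the barrier, counted from the separated molecules, rises by 3.0 kcal/mol; both barriers are in electronic energy in the gas phase. A second comparison runs the same way: from B3LYP-D3(BJ)/def2-SVP to M06-2X/6-311+G(d,p)//B3LYP-D3(BJ)/def2-SVP the barrier, counted from the separated molecules, rises by 3.9 kcal/mol; both barriers are in electronic energy in the gas phase. A third completes the set: from B3LYP-D3(BJ)/def2-SVP to M06-2X/def2-TZVP//B3LYP-D3(BJ)/def2-SVP the barrier, counted from the separated molecules, rises by 6.4 kcal/mol; both barriers are in electronic energy in the gas phase.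

Four continuum settings come at the end. In the first, the barrier, counted from the separated molecules, moves by 0.8 kcal/mol on the way from the gas phase into a conductor-like polarizable continuum model of acetonitrile, at B3LYP-D3(BJ)/def2-SVP, in electronic energy: the two values count as about the same. In the second, the barrier, counted from the separated molecules, rises by 1.3 kcal/mol on the way from the gas phase into the SMD (solvation model based on density) continuum model of acetonitrile, at B3LYP-D3(BJ)/def2-SVP, in electronic energy. In the third, the barrier, counted from the separated molecules, moves by 0.4 kcal/mol on the way from the gas phase into a conductor-like polarizable continuum model of toluene, at B3LYP-D3(BJ)/def2-SVP, in electronic energy: the two values count as about the same. In the fourth, the barrier, counted from the separated molecules, rises by 1.5 kcal/mol on the way from the gas phase into the SMD (solvation model based on density) continuum model of toluene, at B3LYP-D3(BJ)/def2-SVP, in electronic energy.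

Where does the step lead? The path ends with a -21.0 kcal/mol reaction energy in electronic energy between the minima at the two ends of the path at B3LYP-D3(BJ)/def2-SVP in the gas phase. The calculation also yields a -24.7 kcal/mol reaction energy in electronic energy between the minima at the two ends of the path at ωB97M-V/def2-TZVP//B3LYP-D3(BJ)/def2-SVP in the gas phase.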